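`COC(OC)[C:9](=[O:1])[SiH3:7]`

Two bonds are at stake, Si7-O1 and Si7-C9, in the reaction `COC(OC)[C:9](=[O:1])[SiH3:7]>>COC(OC)[C:9][O:1][SiH3:7]`.

The step drawn here, read from left to right, is a 1,2-shift of silicon from carbon to oxygen in an acylsilane.

Which bond is new and which is gone? On the product side Si7-O1 is the new bond, and Si7-C9 is lost, with silicon leaving C9 for the oxygen bound to that same carbon.

What is the molecule on the left? It is an acylsilane whose carbonyl carbon C9 is doubly bonded to O1. C9 also carries Si7, a silicon with three hydrogens, and a carbon that bears two methoxy groups and one hydrogen.

What is the molecule on the right? It is an isomer of the reactant, a carbene. C9 has two neighbours, O1 and the carbon with the two methoxy groups, and it bears no hydrogen.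

What becomes of the oxygen? C9-O1 drops to a single bond, and O1 links C9 to Si7.

The two levels differ in how the energy is computed, not in the structures: the geometries are those of B3LYP-D3(BJ)/def2-SVP; the energies are electronic, in the gas phase; a reaction energy is the difference between the reactant and the product, each at its lowest located minimum.

This step's reaction energy is 30.0 kcal/mol at M06-2X/def2-TZVP and 31.1 kcal/mol at ωB97M-V/def2-TZVP: the reaction energy shifts by +1.1 kcal/mol.

Over 105 counted steps of this class, shifts run from +0.3 kcal/mol to +0.8 kcal/mol in eight cases of ten, with a median of +0.6 kcal/mol; this step, one of those counted, lies over that span.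

For a further step in this class, the reaction energy at ωB97M-V/def2-TZVP is estimated as the one at M06-2X/def2-TZVP plus 0.6 kcal/mol, give or take 0.3 kcal/mol, that span's farthest reach from its median; that margin is on the change of level alone.

This step by the rule: 30.0 kcal/mol plus 0.6 kcal/mol comes to 30.6 kcal/mol, where ωB97M-V/def2-TZVP gives 31.1 kcal/mol, a gap of 0.5 kcal/mol, outside the margin.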